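`F[C:3]([CH:5]=[CH2:7])=[CH2:4].O=C1CC[CH:2]=[C:8]1Br`

Let us start where the forecaster starts, with nothing on the board but the two drawn molecules. The forecaster reasoned that the carbonyl group next to the ring double bond would pull electron density away from it. It reasoned that C2, the carbon one position further from the carbonyl group, should be the more electrophilic end, so the new bond to C2 was expected to be the more advanced at the saddle point. The forecaster thought that C8, bearing both the carbonyl group and the bromine, would be harder for C4 to approach, so the bond to C8 should stay noticeably longer. For the height of the climb, the forecaster argued that bringing two free molecules into one would cost freedom of motion in the gas phase, and that making a fully substituted carbon would add to the cost. The forecaster judged that the exo approach would also keep the barrier from being low. With both new bonds still long and both molecules only partly bent out of shape, the forecaster concluded that the saddle point should lie early on the path.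

Now we fix the names before we go on: partner A is `[CH2:7]=[CH:5][C:3](=[CH2:4])F`, which bears C3, C4, C5 and C7, and partner B is `O=C1CC[CH:2]=[C:8]1Br`, which bears C2 and C8. We write the whole change as `F[C:3]([CH:5]=[CH2:7])=[CH2:4].O=C1CC[CH:2]=[C:8]1Br>>O=C1CC[C@@H:2]2[CH2:7][CH:5]=[C:3](F)[CH2:4][C@:8]12Br`. Reading the drawing, C7-C2 forms and C4-C8 forms, and that closes a new six-membered ring onto the five-membered ring that is already there. Inside the four-carbon unit, C7-C5 drops to a single bond, C3-C4 drops to a single bond, and C5-C3 rises to a double bond. In the ring partner, C2-C8 drops to a single bond. The reacting atoms make a ring of six at the saddle point, and the arrangement we are looking at is the exo one.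

We take geometry before energy. How long is the bond to C2 at the saddle point? The optimised structure has C7-C2 measuring 2.08 Å at the transition state, and the forecast of 2.15 Å for C7-C2 came out 0.07 Å too long, which counts as a hit. Next we look across the ring at the bromine-bearing carbon, where we find C4-C8 measuring 2.43 Å. On that second distance, the forecast of 2.55 Å for C4-C8 came out 0.12 Å too long, which counts as a hit. For scale we note where these two distances end up: the path finishes with C7-C2 measuring 1.55 Å at the product end of the path and C4-C8 measuring 1.52 Å.

Lengths are one way to ask how far things have come, and bond orders are another. A word on definitions: bond orders are Wiberg bond orders in the IAO basis and charges are IAO charges, at B3LYP-D3(BJ)/def2-SVP. By that count, C7-C2 has made 46% of its change in bond order at the transition state, while C4-C8 has made 27% of its change in bond order. We can also put the two into one figure: on average the two forming bonds stand at 36% of their change in bond order. Concerning the position of the saddle point on the path, the blind forecast that the transition state would be early holds: the transition state is early.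

What does it cost to get there? Our convention goes on the board once: barriers are counted from the separated molecules; unless something else is named they are given in free energy (low modes after Grimme, 1 M), in the gas phase, at ωB97M-V/def2-TZVP//B3LYP-D3(BJ)/def2-SVP. We can first split the electronic part into what each molecule pays to be bent and what they get back from each other, and here the 21.7 kcal/mol of electronic energy to distort partner A, the 13.6 kcal/mol of electronic energy to distort partner B and the electronic interaction energy of -18.5 kcal/mol between them add up to the barrier of 16.8 kcal/mol in electronic energy above the separated molecules at B3LYP-D3(BJ)/def2-SVP in the gas phase. The functional also has a say, so we keep the geometries fixed and change only the energy evaluation: with the saddle point and the minima on both sides kept as optimised at B3LYP-D3(BJ)/def2-SVP, the barrier in free energy (low modes after Grimme, 1 M) above the separated molecules in the gas phase comes to 30.5 kcal/mol at B3LYP-D3(BJ)/def2-SVP, 41.8 kcal/mol at B3LYP/6-31G(d), 33.3 kcal/mol at M06-2X/6-31G(d), 28.7 kcal/mol at PBE0-D3(BJ)/def2-SVP and 37.1 kcal/mol at ωB97M-V/def2-TZVP. The figure we underline on the board is the one in our convention, and for it the calculation gives a barrier in free energy (low modes after Grimme, 1 M) above the separated molecules at ωB97M-V/def2-TZVP//B3LYP-D3(BJ)/def2-SVP in the gas phase that comes to 37.1 kcal/mol. The blind forecast of 29.0 kcal/mol for the barrier in free energy (low modes after Grimme, 1 M) above the separated molecules at ωB97M-V/def2-TZVP//B3LYP-D3(BJ)/def2-SVP in the gas phase came out 8.1 kcal/mol too low.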